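What happens to the bonds of this small ring with its carbonyl group when it opens, and what does each reacting carbon bear at the end?

Begin with the groups on the reaction as drawn, `C[C:4]1=[C:2](C)[C@H:7](c2ccco2)[C:1]1=O>>C[C:4](/[C:2](C)=[CH:7]/c1ccco1)=[C:1]=O`: C4 and C2 each carry a methyl group, C7 carries a hydrogen and a furan ring, and C1 carries the carbonyl oxygen. As drawn, from left to right, this step is an electrocyclic ring opening of a cyclobutenone to a vinylketene.

Now take the reactant piece by piece. Its ring holds four carbon atoms, and all four are reacting atoms: C1, C2, C4 and C7. C1 is the carbonyl carbon, bonded to C4 on one side and to C7 on the other. C4 and C2 are joined by the double bond of the ring, and each has its methyl group as the one substituent outside the ring. C7 is the one saturated carbon of the ring, and it is a stereocentre as drawn. The furan ring is attached to C7 through the carbon next to the furan oxygen. None of the furan atoms carries a label, and the two methyl groups carry none either.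

Now the changes. One bond breaks: C1-C7, the single bond between the carbonyl carbon and the carbon bearing the furan ring. That opens the ring, so the four reacting carbons end up as an open chain, with C1, C4, C2 and C7 in a row. C1-C4 rises to a double bond, C2-C7 rises to a double bond, and C4-C2 drops to a single bond.

In the product, `C[C:4](=[C:1]=O)/[C:2](C)=[CH:7]/c1ccco1`, C7 is no stereocentre now: it bears its hydrogen and the furan ring on a double-bond carbon. C1 now bears two double bonds, one to C4 and one to its oxygen.

Counted from the minimum at the reactant end of the path; in this class one molecule passes through the saddle point; all at B3LYP-D3(BJ)/def2-SVP, geometries and harmonic frequencies too, as an ideal gas at 298.15 K and 1 atm. The Gibbs free energy of activation is the electronic barrier plus the changes in zero-point energy and thermal enthalpy, plus the entropy term, which is minus the temperature times the change in entropy. 21.2 kcal/mol in electronic energy, 19.6 kcal/mol in free energy: a correction of -1.6 kcal/mol. One molecule keeps its translation and nearly all its rotation: the entropy term alone comes to -0.1 kcal/mol. In the 96 reactions counted for this class the median correction is -1.4 kcal/mol, four in five from -2.0 kcal/mol to -1.0 kcal/mol; here it lies inside that range. What to try on a further reaction of the class: take off 1.4 kcal/mol, allow a margin of 0.6 kcal/mol; at least four cases in five stayed inside that. What the median correction gives here, 19.8 kcal/mol, misses the computed 19.6 kcal/mol by 0.2 kcal/mol: inside the margin.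

How often such an estimate holds was counted on some computed cases of the class; for further cases it may hold less often.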